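`C[O:8][C:6](=[O:4])/[C:7](N)=[CH:2]\C`

Question: how does the methoxy oxygen O8 in `C[O:8][C:6](=[O:4])/[C:7](N)=[CH:2]\C` travel from C6 to C2 to give `C[O:8][CH:2](C)[C:7](N)=[C:6]=[O:4]`, and how high is the barrier on the way?

Start with what the drawn structures show. C6 is the carbon of an ester group: it carries the doubly bonded oxygen O4 and the methoxy oxygen O8. C6 is joined to C7, which bears an amino group and is doubly bonded to C2. C2 carries a hydrogen and a methyl group. In the product O8 sits on C2, still holding its own methyl group, and C6 has two partners left, C7 and O4. Two bonds are therefore redrawn outright. C2-O8 forms. O8-C6 breaks. C2-C7 drops to a single bond, and C7-C6 rises to a double bond. The reacting atoms C6, C7, C2 and O8 make up a ring of four atoms at the transition state.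

What would one expect from these structures alone? The forecaster reasoned that the oxygen would have to give up its conjugation with the carbonyl group before it could bond to C2. It therefore expected the breaking of O8-C6 to come ahead of the making of C2-O8. The forecaster judged the step to be uphill, since a conjugated ester bond would be traded for an ordinary ether bond while a ketene is created. From that it inferred that the transition state should look like the product and so should lie late. The forecaster pictured no intermediate and expected a single passage in one stage. The forecaster argued that a four-centre array would find nothing to stabilise it, and it thought that the amino group would steady the reactant as much as the saddle, so the barrier should be high.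

Now follow the path from the reactant end. Two conventions come in here: energies are given in electronic energy at B3LYP-D3(BJ)/def2-SVP in the gas phase, unless something else is named, and a barrier is counted from the minimum at the reactant end of the path, and the bond orders are of Wiberg's kind, in the IAO basis and the charges are IAO charges.

Look at the two bonds to O8 on the way up. The calculation gives this picture of the migrating oxygen: 26% into the stretch of the path in which the bonds change, the electronic energy at B3LYP-D3(BJ)/def2-SVP in the gas phase stands at 60.0 kcal/mol above the minimum at the reactant end of the path; C2-O8 is 2.05 Å long (bond order 0.20), O8-C6 is 1.51 Å long (0.81).

Where is the top? According to the calculation, the transition state lies at 41% of the stretch of the path in which the bonds change. On its position: the blind forecast that the transition state would be late does not hold: judged by how far the bond changes have come, the transition state is central.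

The climb to that point comes out as a 67.8 kcal/mol barrier in electronic energy above the minimum at the reactant end of the path at B3LYP-D3(BJ)/def2-SVP in the gas phase. Beside it, on the same geometries, the calculation gives a 68.0 kcal/mol barrier in electronic energy above the minimum at the reactant end of the path at ωB97M-V/def2-TZVP//B3LYP-D3(BJ)/def2-SVP in the gas phase. On the height: the blind forecast of 60.0 kcal/mol for the barrier in electronic energy above the minimum at the reactant end of the path at B3LYP-D3(BJ)/def2-SVP in the gas phase came out 7.8 kcal/mol too low.

Do the two bonds to O8 change one after the other? The calculation finds that C2-O8 is half changed at 40% of the stretch of the path in which the bonds change, and that O8-C6 is half changed at 47% of that stretch. On the sequence: the blind forecast that O8-C6 would change before C2-O8 along the path has these numbers leaning against it: they put C2-O8 ahead, though not by enough on every measure for a firm call.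

Next look at the far side of the saddle, where O8 should be checked once again against both carbons. By the calculation, 98% into the stretch of the path in which the bonds change, the electronic energy at B3LYP-D3(BJ)/def2-SVP in the gas phase stands at 44.2 kcal/mol above the minimum at the reactant end of the path; C2-O8 is 1.44 Å long (bond order 0.91), O8-C6 is 2.23 Å long (0.09).

What remains is the number of stages, and on that the blind forecast that the path would run in one stage holds: along the path the bonds change in one stage.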